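The carbons of the bonds that have to be made and broken carry their atom labels in the reaction as drawn: `C[C:4]1=[CH:7][CH2:8][CH2:11][CH:2]=[C:10]1c1ccccn1.[CH:9]#[CH:12]>>C[c:4]1[cH:7][cH:8][cH:11][cH:2][c:10]1-c1ccccn1.[CH2:9]=[CH2:12]`.

The step drawn here, read from left to right, is a transfer of two hydrogens from a cyclohexadiene to an alkyne, drawn as one step.

Two bonds form, H8-C9 and H11-C12, and two break, H8-C8 and C11-H11. H8 passes from C8 to C9, and H11 passes from C11 to C12.

The left side holds two molecules. The cyclohexadiene is a six-membered carbon ring with the ring order C4, C7, C8, C11, C2, C10. Its two double bonds are C4-C7 and C2-C10, and the single bond C10-C4 joins them. C8 and C11 are neighbouring methylene carbons, each bearing two hydrogens. C4 bears a methyl group, and C10 bears a pyridine ring through that ring's carbon next to nitrogen. The second molecule is ethyne, whose carbons C9 and C12 share a triple bond and each bear one hydrogen.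

The right side also holds two molecules. In the first of these, the six ring carbons form a benzene ring, and each of C7, C8, C11 and C2 bears one hydrogen. C8-C11, C7-C8, C11-C2 and C10-C4, all drawn single in the cyclohexadiene, gain double-bond character in this ring, and C4-C7 and C2-C10 lose double-bond character in it. The second molecule is ethene, in which C9-C12 is a double bond, with the former H8 on C9 and the former H11 on C12.

Electronic energies in the gas phase are used throughout; the geometries come from B3LYP-D3(BJ)/def2-SVP and stay the same at both levels; reaction energies are differences between the separate, relaxed molecules of the two sides.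

This step's reaction energy reads -54.9 kcal/mol at B3LYP-D3(BJ)/def2-SVP and -49.6 kcal/mol at ωB97M-V/def2-TZVP; the shift is +5.3 kcal/mol.

For this class (46 counted steps), the shift has its median at +4.2 kcal/mol; +3.3 kcal/mol to +5.3 kcal/mol holds eight of ten; this step is among those counted and lies at the upper end of that span.

On a further step of the class, the estimate of the reaction energy at ωB97M-V/def2-TZVP is the value at B3LYP-D3(BJ)/def2-SVP plus 4.2 kcal/mol, give or take 1.1 kcal/mol (how far that span reaches from its median); that margin is on the change of level alone.

For this step the rule yields -54.9 kcal/mol plus 4.2 kcal/mol, that is -50.7 kcal/mol; the value computed at ωB97M-V/def2-TZVP is -49.6 kcal/mol, a gap of 1.1 kcal/mol, inside the margin; taken over unchanged, the value at B3LYP-D3(BJ)/def2-SVP would lie 5.3 kcal/mol from the one at ωB97M-V/def2-TZVP.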